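Look at what sits on and next to the reacting atoms in this reaction: `O=[S:9]1(=O)[CH2:10][CH:8]=[CH:1][CH:2]=[C:5](C2OCCO2)[CH2:6]1>>O=[S:9]=O.C1COC([C:5](/[CH:2]=[CH:1]\[CH:8]=[CH2:10])=[CH2:6])O1`. As drawn, from left to right, this step is a cheletropic loss of sulfur dioxide from a 2,7-dihydrothiepine 1,1-dioxide to a hexa-1,3,5-triene whose middle double bond is cis along the chain. What does S9 carry? It carries two doubly bonded oxygens and two ring carbons, C10 and C6, which complete a ring of seven atoms. Both C10 and C6 are methylene groups. What stands next to them? C10 is bonded to C8, and C8 shares a ring double bond with C1. C6 is bonded to C5, and C5 shares the other ring double bond with C2. Where is the substituent? C5 bears a dioxolane ring, attached through the carbon between that ring's two oxygens. C8, C1 and C2 each bear one hydrogen. Which bonds change? Two bonds break, C10-S9 and C6-S9, and S9 departs as sulfur dioxide, bearing its two oxygens alone. In the open carbon chain, C10-C8 rises to a double bond, C1-C2 rises to a double bond and C5-C6 rises to a double bond. C8-C1 drops to a single bond and C2-C5 drops to a single bond. C10 and C6 are now methylene ends of that chain. One level throughout, B3LYP-D3(BJ)/def2-SVP, geometries and harmonic frequencies included; 298.15 K, an ideal gas at 1 atm; in this class one molecule passes through the saddle point; each barrier is taken from the reactant at its lowest located minimum. From electronic to Gibbs free energy a barrier adds three changes: zero-point energy, thermal enthalpy, and entropy times minus the temperature. In free energy the barrier of this step reads 16.3 kcal/mol, in electronic energy 20.0 kcal/mol: they differ by the correction, -3.7 kcal/mol. The entropy term alone comes to -1.6 kcal/mol: a single molecule keeps its translation and nearly all its rotation on the way to the saddle point. Four in five of 109 counted steps of the class show a correction from -4.7 kcal/mol to -3.1 kcal/mol, median -4.0 kcal/mol; this step's correction lies inside that range. A margin of 0.9 kcal/mol around the electronic barrier less 4.0 kcal/mol took in at least four in five of these steps: keep it for a further step. Here: 16.0 kcal/mol with the median correction, 16.3 kcal/mol by the calculation: 0.3 kcal/mol apart, inside the margin. B3LYP-D3(BJ)/def2-SVP puts this step's electronic barrier too low: on the same geometries ωB97M-V/def2-TZVP gives 36.9 kcal/mol.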